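Look at what sits on the reacting atoms. In the nitrile imine `[CH:3]#[N+:1][NH-:5]`, C3 carries one hydrogen and a triple bond to N1, N5 carries one hydrogen and the negative charge, and N1 stands between them with the positive charge. N1 carries no hydrogen and takes no new bond. In the alkene `C[C:7](C)=[CH:4][N+](=O)[O-]`, C7 carries two methyl groups, C4 carries one hydrogen and the nitro group, and a double bond joins C7 to C4. As drawn, the step is `[CH:3]#[N+:1][NH-:5].C[C:7](C)=[CH:4][N+](=O)[O-]>>C[C:7]1(C)[CH:3]=[N:1][NH:5][C@@H:4]1[N+](=O)[O-]`.

The step drawn here, read from left to right, is a 1,3-dipolar cycloaddition of a nitrile imine to an alkene.

Two bonds form. C3-C7 joins the carbon end of the nitrile imine to the alkene carbon with the two methyl groups, and N5-C4 joins the nitrogen end to the alkene carbon with the nitro group. C7-C4 drops to a single bond, and C3-N1 is drawn triple on the left and double on the right. The product holds a five-membered ring of C3, N1, N5, C4 and C7. The nitro group stays on C4, the two methyl groups stay on C7, and N5 keeps its hydrogen.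

Two conventions hold for what comes next. Unless something else is named, barriers are counted from the complex of the two partners and given in electronic energy, in the gas phase, at B3LYP-D3(BJ)/def2-SVP. By bond order is meant the Wiberg bond order in the IAO basis.

The atoms to watch are C3 and C7 on one side, N5 and C4 on the other. The point at 1% of the stretch of the path in which the bonds change has an electronic energy at B3LYP-D3(BJ)/def2-SVP in the gas phase of 6.6 kcal/mol above the complex of the two partners, with 2.62 Å for C3-C7 (bond order 0.07), 2.75 Å for N5-C4 (0.04).

Where does the transition state lie? The transition state is reached at 30% of the stretch of the path in which the bonds change.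

How high is it? The calculation finds a barrier that comes to 12.1 kcal/mol above the complex of the two partners, in electronic energy at B3LYP-D3(BJ)/def2-SVP in the gas phase. Beside it stands a barrier that comes to 12.7 kcal/mol above the complex of the two partners, in electronic energy at ωB97M-V/def2-TZVP//B3LYP-D3(BJ)/def2-SVP in the gas phase.

How far have the forming bonds come at the transition state, taken as a pair? At the transition state the two forming bonds stand, on average, at 25% of their change in bond order; under 40% counts as early and over 60% as late, so it is early; the per cent of the stretch measures something else, the place on the way.

Do C3-C7 and N5-C4 change together, or one after the other? Along the path C3-C7 changes before N5-C4. On the same scale, C3-C7 has made half of its change by 40% of the stretch of the path in which the bonds change, and N5-C4 has made half of its change by 59% of that stretch. The path has a single stage.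

The two bonds to read again are C3-C7 and N5-C4. The point at 97% of the stretch of the path in which the bonds change has an electronic energy at B3LYP-D3(BJ)/def2-SVP in the gas phase of 41.1 kcal/mol below the complex of the two partners, with 1.53 Å for C3-C7 (bond order 0.96), 1.60 Å for N5-C4 (0.92).

The path goes on beyond the point at 97% of that stretch: the energy there is still 13.7 kcal/mol above the minimum at the product end of the path. The whole step carries a reaction energy of -54.8 kcal/mol between the minima at the two ends of the path, in electronic energy at B3LYP-D3(BJ)/def2-SVP in the gas phase. B3LYP-D3(BJ)/def2-SVP puts this step's reaction energy too high: on the same geometries ωB97M-V/def2-TZVP gives -64.6 kcal/mol.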